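Question: what barriers do the two paths from `C=[N+]([O-])c1ccccc1` and `N#C/C=C/C#N` have, and what do their transition states share?

Answer. Begin with the atoms that will react. In `c1ccc([N+:8](=[CH2:1])[O-:9])cc1` the carbon C1 is a methylene end with two hydrogens, joined by a double bond to N8. N8 carries a positive formal charge and the phenyl group, and it is joined by a single bond to O9, which carries the negative formal charge. C1 and O9 are the two ends of the chain C1, N8, O9. In `N#C/[CH:7]=[CH:5]/C#N` the double bond joins C7 and C5. Each of these two carbons bears one hydrogen and one cyano group, and the two cyano groups are drawn trans across the double bond. As drawn, neither molecule has a stereocentre.

Path 2 is drawn in full as `c1ccc([N+:8](=[CH2:1])[O-:9])cc1.N#C/[CH:7]=[CH:5]/C#N>>N#C[C@@H:7]1[CH2:1][N:8](c2ccccc2)[O:9][C@H:5]1C#N`. Path 1 ends in `N#C[C@H:7]1[CH2:1][N:8](c2ccccc2)[O:9][C@@H:5]1C#N`. The labels show the same connections on both paths. C1 pairs with C7, and O9 pairs with C5. C1-C7 forms and O9-C5 forms, while C1-N8 drops to a single bond and C7-C5 drops to a single bond. The result is a ring of five atoms, running C1, N8, O9, C5, C7, and the drawn product has no formal charges. The phenyl group stays on N8, and each cyano group stays on its carbon. C1 ends as a methylene group between N8 and C7. C7 and C5 are now stereocentres, and the drawn products are mirror images: comparing the two drawings, both centres are inverted from path 2 to path 1. The two paths are one and the same reaction, which gives both enantiomers. Any gap between the paths' numbers comes only from the shapes of the structures computed, not from the hand that is drawn.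

The forecaster reasoned that inverting every stereocentre would give the mirror image of the product. It reasoned that the two transition states would likewise be mirror images of one another. The forecaster argued that neither reactant would have any chirality to tell one approach from the other. The forecaster expected that the two barriers would come out about the same, with any difference being numerical noise from the optimised geometries.

What follows is electronic energy at ωB97M-V/def2-TZVP on geometries from B3LYP-D3(BJ)/def2-SVP in the gas phase, with each barrier counted from the separated molecules, wherever nothing else is named. For the two barriers, the blind forecast that the two barriers would come out about the same holds: the barrier in electronic energy above the separated molecules at ωB97M-V/def2-TZVP//B3LYP-D3(BJ)/def2-SVP in the gas phase on path 2, 3.5 kcal/mol, and that on path 1, 3.1 kcal/mol, are about the same. Stated as a gap, the barrier in electronic energy above the separated molecules at ωB97M-V/def2-TZVP//B3LYP-D3(BJ)/def2-SVP in the gas phase of path 1 and that of path 2 lie 0.4 kcal/mol apart, which counts as about the same. As to a verdict between them, path 1 and path 2 are the same reaction, so there is no winner to name.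

The next question is how the two transition states are built. The reacting atoms form a ring of five atoms at the transition state on each path, with C1-C7 and O9-C5 as the forming bonds. Bond orders are Wiberg bond orders in the IAO basis, at B3LYP-D3(BJ)/def2-SVP. As for the position along the path, the transition state is early in both paths. On the progress of the bonds, the two paths are about the same in the mean share of their change in bond order that the two forming bonds have made, the share of its change in bond order that C1-C7 has made, the share of its change in bond order that O9-C5 has made and the synchronicity, all at the transition state.

The two ring products come next, each measured against the separate starting molecules. For these, the reaction energy in electronic energy between the separate, relaxed molecules of the two sides at ωB97M-V/def2-TZVP//B3LYP-D3(BJ)/def2-SVP in the gas phase on path 2, -34.5 kcal/mol, and that on path 1, -34.5 kcal/mol, are about the same. One further comparison remains, on the barriers: the barrier in electronic energy above the separated molecules at B3LYP-D3(BJ)/def2-SVP in the gas phase on path 2, -1.7 kcal/mol, and that on path 1, -2.2 kcal/mol, are about the same.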